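Which bonds have to be made and broken in `O=c1o[cH:4][cH:1][cH:3][cH:6]1.CCOC(=O)/[CH:7]=[CH:2]/C>>CCOC(=O)[C@@H:7]1[C@H:6]2C(=O)O[C@H:4]([CH:1]=[CH:3]2)[C@H:2]1C`? Two bonds form, C6-C7 and C4-C2, each joining a carbon of one molecule to a carbon of the other. The drawing breaks none outright. Every atom of both molecules stays in the product.

The step drawn here, read from left to right, is a Diels-Alder reaction of a 2-pyrone with an alkene.

What are the two molecules? The pyrone is `O=c1[cH:6][cH:3][cH:1][cH:4]o1`: a ring of six atoms, made up of a carbonyl carbon, a ring oxygen and the four carbons C4, C1, C3 and C6 in a row. The alkene is `C/[CH:2]=[CH:7]/C(=O)OCC`, an ethyl ester with the double bond C7-C2, across which the ester group and the methyl group stand trans.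

What stands at the reacting atoms? C4 carries a hydrogen and is bonded to the ring oxygen. C6 carries a hydrogen and is bonded to the ring carbonyl carbon. C7 carries a hydrogen and the ethyl ester group, and C2 carries a hydrogen and the methyl group. C1 and C3, between C4 and C6 in the ring, carry a hydrogen each. The pairing as drawn joins the ester-bearing C7 to C6, the carbon next to the ring carbonyl, and the methyl-bearing C2 to C4, the carbon next to the ring oxygen.

What happens to the remaining bonds of the drawing? Read the pyrone with alternating double bonds: C1-C4 drops to a single bond, C6-C3 drops to a single bond, and C3-C1 rises to a double bond. In the alkene, C7-C2 drops to a single bond.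

What does the product look like? It is bicyclic, with C6 and C4 as bridgeheads joined by three bridges: the carbonyl carbon with the ring oxygen, the double bond C3-C1, and the single bond C7-C2. A new ring of six carbons runs through C6, C7, C2, C4, C1 and C3. The ester group stays on C7 and the methyl group on C2.

What shape does the transition state have? It is s-cis: the non-reacting carbonyl group on C7 has its oxygen on the same side of its bond to C7 as the double bond C7-C2.

Counted from the complex of the two partners, the energies are electronic, at B3LYP-D3(BJ)/def2-SVP in the gas phase; how far a bond has come is measured by the share made of its change in Wiberg bond order from end to end of the path. 23.0 kcal/mol is the barrier, -14.4 kcal/mol the reaction energy. The saddle point has C6-C7 at 2.32 Å (bond order 0.32) and C4-C2 at 2.06 Å (bond order 0.46). The 181 steps of its class, computed alike, have a median of 40% for how far the two forming bonds have come at the saddle point, and eight of ten lie between 37% and 43%; here it is 41% on the mean: this step lies inside that span. Halved at the median of their reaction energies, -14.4 kcal/mol, these steps show a median of 40% at the saddle points of the more downhill half and of 41% in the other half: within a point of each other: in this class the two halves do not part; this step is of the more downhill half. Three classes, computed alike and ordered by their median reaction energies, each with that median and, behind it, the median of how far the bonds have come at its saddle points: a 1,5-electrocyclisation of a C-vinyl nitrile ylide, 73 steps: -42.9 kcal/mol, 25%; this step's class, 181 steps: -14.4 kcal/mol, 40%; a 1,3-dipolar cycloaddition of a nitrone to a carbonyl group, 35 steps: -6.6 kcal/mol, 47%. On a next step of this step's class allow for 3 points to either side of the class's median: eight of ten or more of its steps lie within that. B3LYP-D3(BJ)/def2-SVP puts this step's reaction energy too high: on the same geometries ωB97M-V/def2-TZVP gives -21.7 kcal/mol. At ωB97M-V/def2-TZVP the median reaction energy for this step's class would be about -21 kcal/mol in place of -14.4 kcal/mol. At ωB97M-V/def2-TZVP the median reaction energy for the 1,5-electrocyclisation of a C-vinyl nitrile ylide would be about -51 kcal/mol in place of -42.9 kcal/mol.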